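A hydroxyl group sits on each of the three reacting carbons in `O/[CH:9]=[NH+:5]/[CH-:2]O.N[CH2:7]O>>N[CH:7](O)[CH:2](O)[NH:5][CH2:9]O`. In this step a carbon-carbon bond forms, a carbon-hydrogen bond forms, a carbon-hydrogen bond breaks and a carbon-nitrogen double bond becomes a single bond; the steps of its class, steps that start from two molecules, taken from a public data set and computed anew, all share this pattern of bonds between the same elements. In the steps of one class the same bonds change and the same ones share an atom; the members have at most 10 non-hydrogen atoms.

What does each molecule bring? The first molecule is a chain of three atoms: C9, N5 and C2. C9 carries one hydrogen and a hydroxyl group and is double-bonded to N5. N5 carries one hydrogen and a positive formal charge. C2 carries one hydrogen, a hydroxyl group and a negative formal charge. The second molecule has a single carbon, C7, which bears an amino group, a hydroxyl group and two hydrogens, one of them H7.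

Which bonds change between these atoms? The two molecules join at their carbons in the new C2-C7 bond. H7 moves between carbons: C7-H7 breaks, and C9-H7 is a new bond. C9-N5 drops to a single bond.

What is new in the product? `N[CH:7](O)[CH:2](O)[NH:5][CH2:9]O` is a neutral open chain. C7 now bears C2 in place of H7, and C9 bears two hydrogens beside its hydroxyl group. N5 is an uncharged amine nitrogen between C2 and C9, and C2 is bonded to C7, N5, its hydroxyl group and one hydrogen.

Barriers from the separated molecules, in electronic energy, in the gas phase, on geometries optimised at B3LYP-D3(BJ)/def2-SVP. From B3LYP-D3(BJ)/def2-SVP to ωB97M-V/def2-TZVP this step's barrier goes from 19.8 kcal/mol to 23.3 kcal/mol: by +3.5 kcal/mol. Over 78 steps of the class, computed alike, that change has a median of +3.1 kcal/mol; its middle eight tenths run from +1.0 kcal/mol to +6.3 kcal/mol: this step lies inside that span. The class's median move, +3.1 kcal/mol, is smaller than the allowance, so it is the allowance that counts; take the barrier at B3LYP-D3(BJ)/def2-SVP of a next step computed alike and add the median of its class; the barrier at ωB97M-V/def2-TZVP should lie within 3.2 kcal/mol of that: in the class itself that held for eight of ten or more of the steps. If nothing is added, this step's barrier at B3LYP-D3(BJ)/def2-SVP is 3.5 kcal/mol off the one at ωB97M-V/def2-TZVP; once the median is added the distance is 0.4 kcal/mol (the sum: 22.9 kcal/mol): within the allowance. This step is itself among the 78 steps counted.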